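`CO[C+:3]([CH:2]=[CH2:8])[C:5](OC)=[CH2:4]`

Let us start with the groups on the reacting atoms. A methoxy group sits on C3, the carbon that carries the formal positive charge as drawn, and a second methoxy group sits on its neighbour C5. C2, on the other side of C3, carries one hydrogen. The two ends of the chain, C4 and C8, are plain methylene ends. Here is the step as we draw it: `CO[C+:3]([CH:2]=[CH2:8])[C:5](OC)=[CH2:4]>>CO[C:3]1=[C:5](OC)[CH2:4][CH2:8][CH+:2]1`. As drawn, from left to right, this step is a 4 pi electrocyclic ring closure of a pentadienyl cation.

Now we read off what has to change. One new bond forms, C8-C4. The product has a five-membered ring, with both methoxy groups on its double bond and the formal positive charge on C2. C8-C2 drops to a single bond as drawn, and so does C5-C4. Nothing in the drawing breaks outright. C2-C3 is drawn single on both sides, and we leave it open for now.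

Before we go to the saddle point, a word on our terms: charges are IAO charges and bond orders are Wiberg bond orders in the IAO basis, at B3LYP-D3(BJ)/def2-SVP. So let us ask. How long is the new bond at the saddle point, and how much of it is there? What has become of the two drawn double bonds, and of C2-C3?

The optimised saddle point has C8-C4 measuring 2.29 Å at the transition state, and the ring in the product has C8-C4 measuring 1.54 Å at the product end of the path. In terms of bonding, C8-C4 has covered 34% of the way to its product bond order at the transition state. The calculation has C8-C2 with a bond order of 1.46 and C5-C4 with a bond order of 1.42. Between them we find C2-C3 with a bond order of 1.37.

Do the two methylene ends change their charge on the way up? C8 carries a charge of -0.15 e on C8 at the reactant end of the path and a charge of -0.15 e on C8 at the transition state. C4 carries a charge of -0.29 e on C4 at the reactant end of the path and a charge of -0.29 e on C4 at the transition state.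

Where between reactant and product does this structure lie? The saddle point is early, and along the path the bonds change in one stage.

How high is the climb, then? Barriers are counted from the minimum at the reactant end of the path; unless something else is named they are given in electronic energy, in the gas phase, at ωB97M-V/def2-TZVP//B3LYP-D3(BJ)/def2-SVP. For this step the calculation gives a 12.4 kcal/mol barrier in electronic energy above the minimum at the reactant end of the path at ωB97M-V/def2-TZVP//B3LYP-D3(BJ)/def2-SVP in the gas phase. And where does the step end? The ring closure ends with a reaction energy in electronic energy between the minima at the two ends of the path at ωB97M-V/def2-TZVP//B3LYP-D3(BJ)/def2-SVP in the gas phase that comes to -28.2 kcal/mol.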